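`C[C:6]#[N+:4][S-:8].C/[CH:7]=[N:9]/c1ccccc1`

Methyl groups sit on C6 and on C7, and a phenyl group sits on N9: `C[C:6]#[N+:4][S-:8].C/[CH:7]=[N:9]/c1ccccc1>>C[C:6]1=[N:4][S:8][C@@H:7](C)[N:9]1c1ccccc1`. The step drawn here, read from left to right, is a 1,3-dipolar cycloaddition of a nitrile sulfide to an imine. In the nitrile sulfide, C6 is triple-bonded to N4, and S8 stands at the end of the chain; the formal charges are positive on N4 and negative on S8. In the imine, C7 carries one hydrogen, and its methyl group stands trans to the phenyl group across the double bond between C7 and N9. The product side holds one molecule, drawn with no formal charges. It contains a five-membered ring of one sulfur, two nitrogen and two carbon atoms. Two bonds are new on that side: C6-N9 forms between the nitrile carbon and the imine nitrogen, and S8-C7 forms between the terminal sulfur and the imine carbon. No connection between two atoms is gone. In the product, C6 and N4 are joined by a double bond, and N9-C7 drops to a single bond. C7 now bears four different groups and is drawn as a stereocentre of one configuration. The class is one in which two molecules become one; a reaction energy here is the product side's energy less the reactant side's, taken between the separate, relaxed molecules of the two sides; a single level serves throughout, B3LYP-D3(BJ)/def2-SVP in the gas phase, for geometries and harmonic frequencies too; each species counts as an ideal gas at 1 atm, 298.15 K. A correction of +15.6 kcal/mol leads from this step's reaction energy of -39.4 kcal/mol in electronic energy to -23.8 kcal/mol in free energy. +12.8 kcal/mol is the entropy term by itself: two freely moving molecules have become one, which trades translation and rotation for vibration; the rest of the correction, +2.8 kcal/mol, is zero-point energy and thermal enthalpy. Over 22,021 computed steps of every class in which two molecules become one (up to 28 non-hydrogen atoms), around a median of +18.1 kcal/mol, four in five of the corrections lie from +16.1 kcal/mol to +19.7 kcal/mol; so a step of no known class is estimated by its electronic reaction energy plus 18.1 kcal/mol, with 2.0 kcal/mol as the margin. That count is mostly of cycloadditions, though, and a whole class of any kind can lie outside its margin, often at about 15 kcal/mol. For the 69 steps counted in this class alone the correction has a median of +17.5 kcal/mol and spans +15.9 kcal/mol to +18.8 kcal/mol in four cases of five; this step lies under that range. The reaction energy in free energy of a further step of this class is estimated by its electronic reaction energy plus 17.5 kcal/mol, the margin being 1.6 kcal/mol, that range's farthest reach from its median; it is the correction's spread that the margin measures: how accurate the reaction energy is at this level is another matter. On this step the coarser rule gives -21.3 kcal/mol against -23.8 kcal/mol computed: 2.5 kcal/mol apart, outside the coarser rule's margin of 2.0 kcal/mol. The class's rule yields -39.4 kcal/mol plus 17.5 kcal/mol, that is -21.9 kcal/mol, and leaves 1.9 kcal/mol to the computed -23.8 kcal/mol: outside the class's margin of 1.6 kcal/mol; the nearer estimate is the class's.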